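How high is the barrier of this rearrangement, and how far does that figure differ from one set of surroundings to another?

Let us begin with the groups on the reacting atoms, and keep the whole reaction in front of us: `COC[C@H:8]([CH:2]=[CH2:5])[O:7][C:6](N(C)C)=[CH2:1]>>COC/[CH:8]=[CH:2]\[CH2:5][CH2:1][C:6](N(C)C)=[O:7]`. On the left, C6 carries three things: the dimethylamino group, O7, and a double bond to the methylene end C1. O7 leads on to C8, a stereocentre with one hydrogen and two carbon branches. One branch is the methoxymethyl group, whose bonds stay as drawn on both sides. The other is a vinyl group, in which C2 is double-bonded to the methylene end C5. Follow the atoms along and you have a chain of six: C1, C6, O7, C8, C2, C5, with a methylene end at each terminus.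

Now read the right-hand side. Both sides hold the same atoms, so this is one molecule rearranging. The two methylene ends are bonded to each other there, so C1-C5 is the new bond. O7 has no bond to C8 on that side, so O7-C8 breaks. C6-O7 rises to a double bond, which leaves C6 as the carbon of a dimethylamide group, and C1-C6 drops to a single bond. At the other end of the chain, C8-C2 rises to a double bond and C2-C5 drops to a single bond. C8 is now an alkene carbon, and as drawn the methoxymethyl group on C8 and C5 on C2 stand on the same side of that double bond. In the calculation, the reacting atoms form a ring of six atoms at the saddle point, and that ring is a boat.

Energies are electronic, at B3LYP-D3(BJ)/def2-SVP; the barrier is counted from the minimum at the reactant end of the path; each number in a solvent rests on single points at the gas-phase geometries and is set against the gas phase; 0.5 kcal/mol or less counts as about the same. For the boat saddle point between these two structures, the calculation finds a barrier of 22.3 kcal/mol in the gas phase. In the conductor-like model acetonitrile lowers the barrier by 0.4 kcal/mol and toluene lowers it by 0.2 kcal/mol: both count as about the same as in the gas phase. In SMD acetonitrile lowers the barrier by 0.5 kcal/mol and toluene lowers it by 0.7 kcal/mol: the first counts as about the same as in the gas phase. For each solvent the two continuum models, the conductor-like one and SMD, give barriers within 0.5 kcal/mol of each other. Charges are IAO charges. The labelled atoms are C1, C6, O7, C8, C2 and C5, the six atoms of the chain as drawn: at them C1-C5 forms, O7-C8 breaks, C6-O7 and C8-C2 rise to double bonds, and C1-C6 and C2-C5 drop to single bonds. At the transition state the labelled atoms bear about as much charge, signs aside, as at the reactant end of the path. Take 100 steps computed alike whose labelled atoms bear about as much charge, signs aside, at the transition state: acetonitrile in the conductor-like model lowers the barrier in 51 of them, leaves it about the same in 33 and raises it in 16; this step is among the 33 with about the same barrier; in SMD acetonitrile leaves this step's barrier about the same.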